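`c1ccc(O[C@@H:6]([CH2:4][CH:7]=[CH2:3])[CH:9]=[CH2:2])cc1>>c1ccc(O/[CH:6]=[CH:9]\[CH2:2][CH2:3][CH:7]=[CH2:4])cc1`

`FC(F)[C@@H:6]([CH2:4][CH:7]=[CH2:3])[CH:9]=[CH2:2]>>FC(F)/[CH:6]=[CH:9]\[CH2:2][CH2:3][CH:7]=[CH2:4]`

One class holds both reactions shown: taken from left to right as drawn, either one is a Cope rearrangement.

The single change between the two reactions sits on C6: the phenoxy member has a phenoxy group there, bonded through its oxygen, and the difluoromethyl member has a difluoromethyl group, bonded through its carbon. Left-hand side of each: one open-chain molecule, with C6 a saturated carbon carrying that group, one hydrogen, an allyl arm through C4 and a vinyl arm through C9. Right-hand side of each: one open chain, with the group on C6 at one end and C4 at the other. The same bonds change in both members. C3-C2 forms, a new single bond between the two terminal methylene carbons of the left-hand side. C4-C6 breaks. C7-C4 rises to a double bond. C6-C9 rises to a double bond. C3-C7 drops to a single bond. C9-C2 drops to a single bond. The changed group sits on C6 on both sides, directly on an atom whose bonds change: on the left that atom is the saturated carbon at one end of C4-C6, on the right a carbon of the double bond C6-C9.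

Right-hand side less left-hand side, taken between the reactant and the product, each at its lowest located minimum: that is either member's reaction energy; reaction energies are ranked with their signs, the more negative being the lower, and not ranked at 1.0 kcal/mol or less apart; reactants and products keep their gas-phase structures, and the solvent model is applied to these in a single-point calculation; only the medium changes; the reaction energies stay electronic and at B3LYP-D3(BJ)/def2-SVP.

In the gas phase the reaction energy of the phenoxy member is -3.9 kcal/mol and that of the difluoromethyl member 1.0 kcal/mol; the difference comes to 4.9 kcal/mol, and the lower value belongs to the phenoxy member.

The phenoxy member's reaction energy in a conductor-like polarizable continuum model of toluene amounts to -3.5 kcal/mol, the difluoromethyl member's to 1.0 kcal/mol; the phenoxy member's reaction energy is the lower of the two, by 4.5 kcal/mol.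

The difference, the difluoromethyl member's reaction energy less the phenoxy member's, is itself a reaction energy: that of a formal exchange, the difluoromethyl member's reaction run forwards and the phenoxy member's run backwards.

Putting the conductor-like model of toluene in place of the gas phase shifts the phenoxy member's reaction energy by +0.4 kcal/mol and the difluoromethyl member's by 0.0 kcal/mol; that takes the difference from +4.9 kcal/mol to +4.5 kcal/mol: a change of 0.4 kcal/mol.

For this class the count runs over 218 pairs, which draw on 172 reactions: this change of medium shifts a reaction energy by 0.1 kcal/mol and the difference within a pair by 0.2 kcal/mol, median sizes; in eight pairs out of ten the difference changes by at most 0.4 kcal/mol; for the 157 pairs that can be ranked in the gas phase, the ranking in the conductor-like model of toluene is the same in 153, reversed in none and too close to call in 4; this pair is part of that count.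

For one more pair from the class, carry the difference in the gas phase over unchanged; eight times out of ten the difference in the conductor-like model of toluene lies within 0.4 kcal/mol of that; of the 157 ranked pairs the ranking survives in 153; for a single reaction energy the median shift, 0.1 kcal/mol, is not above the 0.2 kcal/mol by which a difference changes; the accuracy of the continuum model is not what these counts test.

Held against that rule, this pair's difference changes by 0.4 kcal/mol, within the rule's 0.4 kcal/mol; the ranking is the same both times: the phenoxy member lies lower in the gas phase and in the conductor-like model of toluene.

How often such an estimate holds was counted on some computed cases of the class; for further cases it may hold less often.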